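`C[C:9]1=[C:8](c2cccc(Cl)c2)[CH2:4][C:2](=O)[O:1][CH2:3]1`

Two bonds have to break here, C4-C2 and C3-O1, and nothing about that is taken on trust until the drawing has been read: `C[C:9]1=[C:8](c2cccc(Cl)c2)[CH2:4][C:2](=O)[O:1][CH2:3]1>>C[C:9]([C:8](c1cccc(Cl)c1)=[CH2:4])=[CH2:3].O=[C:2]=[O:1]`. As drawn, from left to right, this step is a retro-hetero-Diels-Alder loss of carbon dioxide from a 3,6-dihydro-2-pyranone to a diene.

Start with the left side, atom by atom. The six-membered ring runs C9, C8, C4, C2, O1, C3 and back to C9. C9 carries a methyl group, C8 carries the chlorophenyl group, and C2 carries the carbonyl oxygen and sits between C4 and O1. C8 and C9 share the double bond of the ring, while C3 and C4 are methylene carbons. Now the right side. The ring is gone: C2 and O1 leave as carbon dioxide, and the four remaining ring carbons stand in the open chain C3, C9, C8, C4. C3 and C4 are the methylene ends of the diene, and C8 and C9 keep their groups.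

The drawing asks for further changes as well. C4-C8 rises to a double bond, and C9-C3 rises to a double bond. C8-C9 drops to a single bond. O1-C2 rises to a double bond.

A sceptic wants the terms pinned down. Here, unless something else is named, an energy here is an electronic energy at B3LYP-D3(BJ)/def2-SVP in the gas phase, and a barrier is counted from the minimum at the reactant end of the path. Likewise, by bond order is meant the Wiberg bond order in the IAO basis, by charge the IAO charge.

Where do C4-C2 and C3-O1 stand near the start of the stretch? At 1% of the stretch of the path in which the bonds change the electronic energy at B3LYP-D3(BJ)/def2-SVP in the gas phase is 11.8 kcal/mol above the minimum at the reactant end of the path, with C4-C2 at 1.52 Å (bond order 0.94), C3-O1 at 1.59 Å (0.85).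

Do the two breaking bonds go together, or one after the other? Along the path C3-O1 changes before C4-C2. And where does each of them reach the midpoint of its change? C3-O1 is half changed at 38% of the stretch of the path in which the bonds change, and C4-C2 is half changed at 64% of that stretch. The path runs in one stage.

How high is the barrier that this path has to cross? The calculation finds a barrier in electronic energy above the minimum at the reactant end of the path at B3LYP-D3(BJ)/def2-SVP in the gas phase that comes to 38.0 kcal/mol. Beside it stands a barrier in electronic energy above the minimum at the reactant end of the path at ωB97M-V/def2-TZVP//B3LYP-D3(BJ)/def2-SVP in the gas phase that comes to 44.3 kcal/mol.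

Where on the path does the transition state lie? The transition state lies at 52% of the stretch of the path in which the bonds change, and judged by how far the bond changes have come, the transition state is central. Which of the two bonds, C3-O1 or C4-C2, has come further at that point? At the transition state, C3-O1 is further along than C4-C2.

What remains of C4-C2 and C3-O1 on the far side of the transition state? At 74% of the stretch of the path in which the bonds change the electronic energy at B3LYP-D3(BJ)/def2-SVP in the gas phase is 32.3 kcal/mol above the minimum at the reactant end of the path, with C4-C2 at 1.98 Å (bond order 0.33), C3-O1 at 2.42 Å (0.07). At 74% of that stretch the path is not yet at its end: the energy there lies 32.6 kcal/mol above the minimum at the product end of the path. For the step as a whole, the calculation gives a -0.3 kcal/mol reaction energy in electronic energy between the minima at the two ends of the path at B3LYP-D3(BJ)/def2-SVP in the gas phase.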